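Look at the reactant `C/[N:9]=[C:5](\O)[C:1](=O)[OH:3]` and see what surrounds the reacting atoms. C1 is a carboxyl carbon: it bears a carbonyl oxygen and the hydroxyl oxygen O3. Its neighbour C5 bears a hydroxyl group of its own and is double-bonded to N9, which carries a methyl group. Now look at the product `C[N:9]1[C:1](=O)[C:5]1(O)[OH:3]`. What has to change? C1-N9 forms, so a three-membered ring of N9, C1 and C5 closes. C5-O3 forms and C1-O3 breaks, so the hydroxyl group has changed its carbon. C5-N9 drops to a single bond. In the product C5 carries two hydroxyl groups.

What would you expect from the structures alone? The forecaster reasoned that cutting C1-O3 should be costly because this bond has partial double-bond character. It also expected a cost for shifting a hydroxyl group between neighbouring carbons with no catalytic help. A further cost was expected for bending the angle at C5 so sharply, so the barrier should be very demanding. The forecaster pictured O3 leaving C1 with acylium-like character and bridging toward C5. The lone pair on N9 would then lean in to support C1. The forecaster reasoned that C1-O3 should be strongly stretched at the saddle point. It thought that the angle bending would hold back the ring closure, so C1-N9 should have shortened only in part. The break was therefore expected to be further along than the closure.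

The energies are electronic energies at B3LYP-D3/TZVP in the gas phase, each side as the set optimised it: the energies and the saddle point come from the RGD1 data set, which assigned the saddle point to this reaction with a trained classifier and reports no path followed from it at a DFT level. Ours are the bond orders (Wiberg, IAO basis) and the IAO charges, at B3LYP-D3(BJ)/def2-SVP on the set's geometries.

How does the saddle point look? Its reacting atoms form a ring of four atoms, and the optimised structure has C1-N9 at 2.15 Å and C5-O3 at 1.73 Å and C1-O3 at 2.20 Å at the transition state. On the closing contact: the forecast of 2.05 Å for C1-N9 came out 0.10 Å too short, which counts as a hit. For the bond to the departing oxygen, the forecast of 1.95 Å for C1-O3 came out 0.25 Å too short. How far has each bond come? C5-O3 stands at 47% of its change in bond order. Setting the other two side by side, the forecast that C1-O3 would be further along than C1-N9 at the transition state holds: at the transition state, C1-O3 is further along than C1-N9; by the shares of their change, 85% for C1-O3 and 16% for C1-N9. Across all three, the three forming and breaking bonds have made 49% of their change in bond order on average, and the transition state is central.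

How high is the climb? The calculation finds a 79.5 kcal/mol barrier above the reactant. The blind forecast of 70.0 kcal/mol for the barrier came out 9.5 kcal/mol too low. Comparing the two sides, you get a 39.6 kcal/mol reaction energy. For the way back there remains a reverse barrier above the product that comes to 39.9 kcal/mol.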